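`C[N+:3](=[CH2:9])[CH2-:6].CCO[CH:8]=[C:1](C)C`

Start with what hangs on each reacting atom. The ylide has a nitrogen, N3, that carries one methyl group and is flanked by two carbons, C9 and C6, each a methylene end. As drawn, N3 bears the plus charge, C6 bears the minus charge, and C9 is joined to N3 by a double bond. The alkene has two carbons that look unlike each other: C8 carries the ethoxy group and one hydrogen, while C1 carries two methyl groups and no hydrogen.

Here is the reaction as drawn: `C[N+:3](=[CH2:9])[CH2-:6].CCO[CH:8]=[C:1](C)C>>CCO[C@@H:8]1[CH2:9][N:3](C)[CH2:6][C:1]1(C)C`.

As drawn, from left to right, this step is a 1,3-dipolar cycloaddition of an azomethine ylide to an alkene.

On the left stand two separate molecules, on the right stands one. Reading across the arrow, two bonds form: C9-C8 and C6-C1. Each new bond joins an end of the three-atom unit C9, N3, C6 to a carbon of the alkene. The drawn double bonds C9-N3 and C8-C1 each drop to a single bond. The product carries a five-membered ring with N3 in it. C8 keeps its ethoxy group and its hydrogen, and C1 keeps both methyl groups, now as a carbon with four carbon neighbours. The ethyl part of the ethoxy group and the methyl group on N3 take no part in the bond changes as drawn.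

The transition state of this path is the endo one, and its reacting atoms form a ring of five. The path runs in one stage.

In what follows, energies are given in electronic energy at B3LYP-D3(BJ)/def2-SVP in the gas phase and a barrier is counted from the complex of the two partners, unless something else is named. Likewise, bond orders are Wiberg bond orders in the IAO basis and charges are IAO charges.

The atoms to look at are C9 and C8 on one side, C6 and C1 on the other. 24% into the stretch of the path in which the bonds change, the electronic energy at B3LYP-D3(BJ)/def2-SVP in the gas phase stands at 8.0 kcal/mol above the complex of the two partners; C9-C8 is 2.55 Å long (bond order 0.16), C6-C1 is 2.60 Å long (0.14).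

Where does the transition state lie? 36% of the stretch of the path in which the bonds change lies before the transition state.

How far have the bond changes come by then? Judged by how far the bond changes have come at the transition state, 27% on average (under 40% early, over 60% late), the transition state is early; the per cent of the stretch says where it lies on the way, which is another measure.

How high is that transition state? The calculation gives a barrier that comes to 9.1 kcal/mol above the complex of the two partners, in electronic energy at B3LYP-D3(BJ)/def2-SVP in the gas phase. Beside it stands a barrier that comes to 10.7 kcal/mol above the complex of the two partners, in electronic energy at ωB97M-V/def2-TZVP//B3LYP-D3(BJ)/def2-SVP in the gas phase.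

Then come C9-C8 and C6-C1 once more, on the other side of the top. 51% into the stretch of the path in which the bonds change, the electronic energy at B3LYP-D3(BJ)/def2-SVP in the gas phase stands at 5.4 kcal/mol above the complex of the two partners; C9-C8 is 2.21 Å long (bond order 0.51), C6-C1 is 2.27 Å long (0.47).

From the point at 51% of that stretch the energy has 61.9 kcal/mol yet to fall to the minimum at the product end of the path. The step as a whole has a reaction energy that comes to -56.5 kcal/mol between the minima at the two ends of the path, in electronic energy at B3LYP-D3(BJ)/def2-SVP in the gas phase.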